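`C[Si:7](C)(C)[CH2:3][C:5](C1CC1)=[O:4]>>C[Si:7](C)(C)[O:4][C:5](C1CC1)=[CH2:3]`

`COC(=O)[C:5](=[O:4])[CH2:3][Si:7](C)(C)C>>COC(=O)[C:5]([O:4][Si:7](C)(C)C)=[CH2:3]`

Taken from left to right as drawn, each of the two reactions is a 1,3-shift of a silyl group from carbon to oxygen.

The one change between the two structures is the group on C5: the cyclopropyl member carries a cyclopropyl ring there, and the methoxycarbonyl member carries a methoxycarbonyl group. On the left-hand side, each member is a ketone with a trimethylsilyl group on its methylene carbon: C5 is the carbonyl carbon, O4 the carbonyl oxygen, C3 the methylene carbon and Si7 the silicon. On the right-hand side, each member is a silyl enol ether with a methylene end at C3. The right-hand side has the Si7-O4 bond, which the left-hand side does not have, and the Si7-C3 bond is gone. C3-C5 rises to a double bond, and C5-O4 drops to a single bond. On both sides, the changed group stands directly on C5, an atom whose bonds change. The atom through which the group is attached is therefore a neighbour of C5, as are C3 and O4. Si7 lies one atom beyond those two, on C3 in the left-hand structure and on O4 in the right-hand one.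

Neither the kind of energy nor the medium changes: each number is an electronic reaction energy in the gas phase; lower means more negative or less positive, and a lower member is named only where the two differ by more than 1.0 kcal/mol; the four numbers rest on the structures optimised at B3LYP-D3(BJ)/def2-SVP; a reaction energy is, for both members, the difference between the reactant and the product, each at its lowest located minimum, left-hand side subtracted from right-hand side.

The cyclopropyl member has a reaction energy of -7.0 kcal/mol at B3LYP/def2-SVP, the methoxycarbonyl member one of -14.7 kcal/mol; the two differ by 7.7 kcal/mol, with the methoxycarbonyl member the lower.

Taken at B3LYP-D3(BJ)/def2-SVP, the reaction energy is -5.8 kcal/mol in the cyclopropyl member's case and -13.5 kcal/mol in the methoxycarbonyl member's, so that the methoxycarbonyl member lies 7.7 kcal/mol lower.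

The difference, the methoxycarbonyl member's reaction energy less the cyclopropyl member's, is what a formal exchange would cost or give: the methoxycarbonyl member's reaction forwards together with the cyclopropyl member's backwards.

Between B3LYP/def2-SVP and B3LYP-D3(BJ)/def2-SVP the shifts in reaction energy are +1.2 kcal/mol for the cyclopropyl member, +1.2 kcal/mol for the methoxycarbonyl member: the difference stays at -7.7 kcal/mol, the same to the tenth.

From 185 reactions of this class 196 pairs were formed and counted: signs aside, the median is 1.4 kcal/mol for a reaction energy's shift and 0.6 kcal/mol for a difference's change, and 1.4 kcal/mol bounds the change in eight pairs out of ten; ranking is possible at B3LYP/def2-SVP for 156 pairs: at B3LYP-D3(BJ)/def2-SVP the ranking comes out the same in 135, opposite in none, too close to call in 21; the pairs counted for the class include this pair.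

On a further pair from this class, the difference at B3LYP-D3(BJ)/def2-SVP can be put equal to the one at B3LYP/def2-SVP, a rule that is off by 1.4 kcal/mol or less eight times out of ten; the ranking is kept in 135 of 156 ranked pairs; for a single reaction energy the median shift is 1.4 kcal/mol: at least twice a difference's 0.6 kcal/mol; the counts compare one setting with the other and give no verdict on either level.

In this pair the difference is the same to the tenth at both settings, within the rule's 1.4 kcal/mol; the ranking is the same both times: the methoxycarbonyl member lies lower at B3LYP/def2-SVP and at B3LYP-D3(BJ)/def2-SVP.

How often such an estimate holds was counted on some computed cases of the class; for further cases it may hold less often.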